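What the forecaster had: the structures, the bonds that change, the level, the medium and the question asked. What it lacked: every number of the calculation. I'll start from the same place. The step as drawn is `COC(=O)c1ccc([C:7]2=[C:5](C#N)[C@@H:2]3O[C@H:4]2[CH:3]=[CH:1]3)cc1>>COC(=O)c1ccc(-[c:7]2[c:5](C#N)[cH:2]o[cH:4]2)cc1.[CH:1]#[CH:3]`.

The step drawn here, read from left to right, is a retro-Diels-Alder loss of an alkyne from a 7-oxanorbornadiene to a furan.

Reading the reactant `COC(=O)c1ccc([C:7]2=[C:5](C#N)[C@H:2]3[CH:1]=[CH:3][C@@H:4]2O3)cc1`: C2 and C4 are the two bridgeheads, tied to each other through the bridging oxygen. C5 and C7 form one carbon-carbon double bond, and C1 and C3 form the other. The cyano group sits on C5, next to C2. The aryl ring with its ester group sits on C7, next to C4. C2-C1 and C4-C3 are the two bonds drawn as breaking. Then C1 and C3 leave as `C#C`, and what remains is the furan `COC(=O)c1ccc(-c2cocc2C#N)cc1`, with the oxygen now in a five-membered ring.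

The forecaster pictured the bridgeheads turning into planar ring carbons of the furan. It reasoned that gaining the furan ring should be partly offset by the high energy of acetylene. It concluded that the transition state should be central. The forecaster mistakenly thought the cyano group could take up negative character growing at C2 as C2-C1 loosened, though conjugation would spread that charge to C7, not to C5 or its cyano group. It expected C2-C1 to run a little longer than C4-C3 at the transition state, with both in the usual range for pericyclic bond cleavage. The forecaster reasoned that the oxygen-bridged bicycle should give up an alkyne readily. It thought that unsubstituted acetylene should be harder to lose than an activated alkyne. It inferred a figure for the barrier from these two points.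

Now the calculation, bond by bond. On the cyano side it has a C2-C1 distance of 1.55 Å at the reactant end of the path and a C2-C1 distance of 2.14 Å at the transition state. The forecast of 2.20 Å for C2-C1 came out 0.06 Å too long, which counts as a hit. On the aryl side the optimised structures have a C4-C3 distance of 1.55 Å at the reactant end of the path and a C4-C3 distance of 2.18 Å at the transition state. The forecast of 2.14 Å for C4-C3 came out 0.04 Å too short, which counts as a hit. Side by side, C2-C1 at the transition state, 2.14 Å, is shorter than C4-C3, 2.18 Å.

For the electronic picture, by bond order is meant the Wiberg bond order in the IAO basis, by charge the IAO charge, at B3LYP-D3(BJ)/def2-SVP. The bond order of C2-C1 at the transition state, 0.39, and that of C4-C3, 0.37, are about the same. Around the ring that stays behind, the computed values are a C2-C5 bond order of 1.25 at the transition state, a C7-C4 bond order of 1.28 and a C5-C7 bond order of 1.38. Between the two carbons that leave, the calculation has a C3-C1 bond order of 2.50.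

How do the two breaking bonds travel? Along the path the bonds change in one stage, and along the path C4-C3 and C2-C1 change together. The saddle point carries a synchronicity of 0.98 at the transition state. C2-C1 has made 60% of its change in bond order at the transition state, and C4-C3 has made 62% of its change in bond order. The two breaking bonds have made 61% of their change in bond order on average. As to where the saddle point lies on the path, the blind forecast that the transition state would be central does not hold: the saddle point is late.

That leaves the energies. Energies are given in electronic energy at ωB97M-V/def2-TZVP//B3LYP-D3(BJ)/def2-SVP in the gas phase, unless something else is named, and a barrier is counted from the minimum at the reactant end of the path. Over the whole step the calculation has a reaction energy of 15.1 kcal/mol in electronic energy between the minima at the two ends of the path at ωB97M-V/def2-TZVP//B3LYP-D3(BJ)/def2-SVP in the gas phase. For the climb itself it arrives at a 43.5 kcal/mol barrier in electronic energy above the minimum at the reactant end of the path at ωB97M-V/def2-TZVP//B3LYP-D3(BJ)/def2-SVP in the gas phase. The blind forecast of 33.0 kcal/mol for the barrier in electronic energy above the minimum at the reactant end of the path at ωB97M-V/def2-TZVP//B3LYP-D3(BJ)/def2-SVP in the gas phase came out 10.5 kcal/mol too low.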